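A: For `C[C:8]([O:6]/[CH:2]=N\N)=[CH2:7]>>C[C:8](=[O:6])[CH2:7]/[CH:2]=N\N`, how much does the barrier depend on the level of theory you pick?

B: Start with the bonds. C2-C7 forms and C2-O6 breaks. Read the left side of the drawing: O6 bridges C2 and C8, and C8 carries a double bond to the methylene carbon C7. C2 is also the carbon of the carbon-nitrogen double bond, and it keeps that nitrogen on both sides of the reaction. So C2 moves from O6 to C7, the far end of the double bond. C8-O6 rises to a double bond and C8-C7 drops to a single bond. At the saddle point the reacting atoms C2, C7, C8 and O6 form a ring of four atoms.

That saddle point and the minima on both sides were optimised at B3LYP-D3(BJ)/def2-SVP. Every other level here is a single point on those optimised structures. What does each of these levels do to the barrier? How high is the saddle point at each one? And what does the reaction energy come to?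

Those questions need a common footing. Energies are given in electronic energy at B3LYP-D3(BJ)/def2-SVP in the gas phase, unless something else is named, and a barrier is counted from the minimum at the reactant end of the path.

Take the shifts before the barriers themselves, beginning with the dispersion term. For this saddle point, at B3LYP-D3(BJ)/def2-SVP, in electronic energy, the D3(BJ) dispersion term moves the barrier, counted from the minimum at the reactant end of the path, by 1.0 kcal/mol, which counts as about the same. One more shift remains. Set against B3LYP-D3(BJ)/def2-SVP, ωB97M-V/def2-TZVP//B3LYP-D3(BJ)/def2-SVP raises the barrier, counted from the minimum at the reactant end of the path, by 2.6 kcal/mol, both in electronic energy in the gas phase.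

Now the barriers themselves, starting from the level of the optimised structures. With the saddle point and the minima on both sides kept as optimised at B3LYP-D3(BJ)/def2-SVP, the barrier in electronic energy above the minimum at the reactant end of the path in the gas phase comes to 59.7 kcal/mol at B3LYP-D3(BJ)/def2-SVP, 60.7 kcal/mol at B3LYP/def2-SVP and 62.4 kcal/mol at ωB97M-V/def2-TZVP.

That leaves the two ends of the path. The calculation arrives at a reaction energy in electronic energy between the minima at the two ends of the path at B3LYP-D3(BJ)/def2-SVP in the gas phase that comes to -10.4 kcal/mol. The single point on the same two minima brings a reaction energy in electronic energy between the minima at the two ends of the path at B3LYP/def2-SVP//B3LYP-D3(BJ)/def2-SVP in the gas phase that comes to -9.6 kcal/mol. Then comes a reaction energy in electronic energy between the minima at the two ends of the path at ωB97M-V/def2-TZVP//B3LYP-D3(BJ)/def2-SVP in the gas phase that comes to -10.5 kcal/mol.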